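The question: what barrier and what reaction energy does each level of theory give for the step `C=C/[CH:7]=[N+:1](/C)[O-:3].CC(C)OC[C:6]#[CH:5]>>C=C[C@@H:7]1[N:1](C)[O:3][C:6](COC(C)C)=[CH:5]1`, with all structures taken from a single optimisation?

The structures come first. On the left, C7 carries a vinyl group and one hydrogen and is double-bonded to N1. N1 bears a methyl group and O3, with the formal positive charge on N1 and the formal negative charge on O3. In the partner, C5 is the terminal carbon of the triple bond and carries one hydrogen, while C6 carries a methylene group, which leads through an ether oxygen to an isopropyl group. Two bonds form: C7-C5 and O3-C6. C7-N1 drops to a single bond, and C5-C6 is drawn triple on the left and double on the right. The product holds a five-membered ring of C7, N1, O3, C6 and C5, with the vinyl group still on C7 and the side chain still on C6.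

As drawn, from left to right, this step is a 1,3-dipolar cycloaddition of a nitrone to an alkyne.

The saddle point and the minima on both sides were optimised at B3LYP-D3(BJ)/def2-SVP, and at the saddle point the reacting atoms form a ring of five atoms. Every other level is a single point on those structures. How high is the barrier at the level of the optimisation, and what reaction energy goes with it? What does each other level give for these two quantities, and by how much does each barrier differ from the first one?

Unless something else is named, barriers are counted from the separated molecules and given in electronic energy, in the gas phase, at B3LYP-D3(BJ)/def2-SVP.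

The starting value is an 8.9 kcal/mol barrier at B3LYP-D3(BJ)/def2-SVP in the gas phase, in electronic energy, above the separated molecules. Beside it stands a -44.6 kcal/mol reaction energy at B3LYP-D3(BJ)/def2-SVP in the gas phase, in electronic energy, between the separate, relaxed molecules of the two sides.

The first single point has a 16.1 kcal/mol barrier at B3LYP/def2-SVP//B3LYP-D3(BJ)/def2-SVP in the gas phase, in electronic energy, above the separated molecules. With it goes a -37.9 kcal/mol reaction energy at B3LYP/def2-SVP//B3LYP-D3(BJ)/def2-SVP in the gas phase, in electronic energy, between the separate, relaxed molecules of the two sides. Set against B3LYP-D3(BJ)/def2-SVP, B3LYP/def2-SVP//B3LYP-D3(BJ)/def2-SVP raises the barrier, counted from the separated molecules, by 7.2 kcal/mol; both barriers are in electronic energy in the gas phase.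

Keeping the basis set and taking another functional gives a 7.3 kcal/mol barrier at PBE0-D3(BJ)/def2-SVP//B3LYP-D3(BJ)/def2-SVP in the gas phase, in electronic energy, above the separated molecules. The step then comes with a -52.0 kcal/mol reaction energy at PBE0-D3(BJ)/def2-SVP//B3LYP-D3(BJ)/def2-SVP in the gas phase, in electronic energy, between the separate, relaxed molecules of the two sides. Set against B3LYP-D3(BJ)/def2-SVP, PBE0-D3(BJ)/def2-SVP//B3LYP-D3(BJ)/def2-SVP lowers the barrier, counted from the separated molecules, by 1.6 kcal/mol; both barriers are in electronic energy in the gas phase.

That functional with the second basis set gives an 11.5 kcal/mol barrier at PBE0-D3(BJ)/def2-TZVP//B3LYP-D3(BJ)/def2-SVP in the gas phase, in electronic energy, above the separated molecules. Its partner value is a -46.5 kcal/mol reaction energy at PBE0-D3(BJ)/def2-TZVP//B3LYP-D3(BJ)/def2-SVP in the gas phase, in electronic energy, between the separate, relaxed molecules of the two sides. Set against B3LYP-D3(BJ)/def2-SVP, PBE0-D3(BJ)/def2-TZVP//B3LYP-D3(BJ)/def2-SVP raises the barrier, counted from the separated molecules, by 2.6 kcal/mol; both barriers are in electronic energy in the gas phase.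

Two levels remain, and the next of them returns to the first basis set, with an 11.0 kcal/mol barrier at ωB97X-D/def2-SVP//B3LYP-D3(BJ)/def2-SVP in the gas phase, in electronic energy, above the separated molecules. Alongside stands a -51.3 kcal/mol reaction energy at ωB97X-D/def2-SVP//B3LYP-D3(BJ)/def2-SVP in the gas phase, in electronic energy, between the separate, relaxed molecules of the two sides. Set against B3LYP-D3(BJ)/def2-SVP, ωB97X-D/def2-SVP//B3LYP-D3(BJ)/def2-SVP raises the barrier, counted from the separated molecules, by 2.1 kcal/mol; both barriers are in electronic energy in the gas phase.

The last single point has a 12.6 kcal/mol barrier at ωB97M-V/def2-TZVP//B3LYP-D3(BJ)/def2-SVP in the gas phase, in electronic energy, above the separated molecules. It pairs this with a -47.8 kcal/mol reaction energy at ωB97M-V/def2-TZVP//B3LYP-D3(BJ)/def2-SVP in the gas phase, in electronic energy, between the separate, relaxed molecules of the two sides. Set against B3LYP-D3(BJ)/def2-SVP, ωB97M-V/def2-TZVP//B3LYP-D3(BJ)/def2-SVP raises the barrier, counted from the separated molecules, by 3.7 kcal/mol; both barriers are in electronic energy in the gas phase.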